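Two bonds have to be made in `C=C[N:4]=[N+:2]=[N-:7].O=[N+]([O-])c1cccc([C:9]#[CH:8])c1>>C=C[n:4]1[n:2][n:7][c:9](-c2cccc([N+](=O)[O-])c2)[cH:8]1`: N4-C8 and N7-C9. As drawn, from left to right, this step is a 1,3-dipolar cycloaddition of an azide to an alkyne. In the azide, N4 carries the vinyl group, N2 is the central nitrogen with the formal positive charge, and N7 is the terminal nitrogen with the formal negative charge. The chain N4, N2, N7 is drawn with two double bonds. In the alkyne, C8 is the terminal carbon and carries a hydrogen, while C9 carries the aryl ring, and that ring bears a nitro group meta to the triple bond. The two new bonds therefore join the ends of the azide chain to the two carbons of the triple bond: N4 goes to C8, the carbon with the hydrogen, and N7 goes to C9, the carbon with the aryl ring. The product as drawn holds a five-membered ring of three nitrogens and two carbons. One ring nitrogen keeps the vinyl group, one ring carbon keeps the aryl ring, and the other ring carbon keeps its hydrogen. As drawn, no bond has to be broken outright. C8-C9, a triple bond in the alkyne, is a ring bond in the product, and N2-N7, a double bond in the azide, is a ring bond as well. The path from the two partners to this ring can now be followed.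

Unless the sentence names something else, read every energy as electronic energy at B3LYP-D3(BJ)/def2-SVP in the gas phase and every barrier as measured from the complex of the two partners. Bond orders are Wiberg bond orders in the IAO basis. The distances to watch are those from N4 to C8 and from N7 to C9: once 1% of the stretch of the path in which the bonds change lies behind, the electronic energy at B3LYP-D3(BJ)/def2-SVP in the gas phase has come to 13.5 kcal/mol above the complex of the two partners; N4-C8 measures 2.43 Å (bond order 0.08), N7-C9 measures 2.62 Å (0.06). Where on the path does the transition state lie? The transition state lies at 32% of the stretch of the path in which the bonds change. How high is the barrier at that point? The calculation arrives at a barrier that comes to 19.3 kcal/mol in electronic energy above the complex of the two partners at B3LYP-D3(BJ)/def2-SVP in the gas phase. Beside it stands a barrier that comes to 23.9 kcal/mol in electronic energy above the complex of the two partners at ωB97M-V/def2-TZVP//B3LYP-D3(BJ)/def2-SVP in the gas phase. Which of the two new bonds has come further at the transition state? At the transition state, N4-C8 and N7-C9 are about equally far along. How far have the bond changes come there on average? Judged by how far the bond changes have come at the transition state, 22% on average (under 40% early, over 60% late), the transition state is early; the per cent of the stretch says where it lies on the way, which is another measure. Do N4-C8 and N7-C9 change together or one after the other? Along the path N4-C8 and N7-C9 change together. The path has a single stage.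

Look once more at the pairs N4 with C8 and N7 with C9: once 96% of the stretch of the path in which the bonds change lies behind, the electronic energy at B3LYP-D3(BJ)/def2-SVP in the gas phase has come to 44.4 kcal/mol below the complex of the two partners; N4-C8 measures 1.49 Å (bond order 1.14), N7-C9 measures 1.45 Å (1.19). The point at 96% of that stretch is not the path's end: its energy stands 24.6 kcal/mol above the minimum at the product end of the path. The whole step carries a -69.0 kcal/mol reaction energy in electronic energy between the minima at the two ends of the path at B3LYP-D3(BJ)/def2-SVP in the gas phase.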